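On the left of `CC[N+:9](=[CH2:1])[O-:7].C[C:3]#[C:6]C1CCC1>>CC[N:9]1[CH2:1][C:3](C)=[C:6](C2CCC2)[O:7]1`, N9 carries an ethyl group and O7, and C1 is a bare methylene end double-bonded to N9. The formal charges sit on N9 and O7. In the second molecule, C3 carries a methyl group and C6 carries a cyclobutyl ring.

As drawn, from left to right, this step is a 1,3-dipolar cycloaddition of a nitrone to an alkyne.

Which bonds change? Two bonds form: C1-C3 and O7-C6. C1-N9 drops to a single bond. Between C3 and C6 the product has a double bond. The product has a five-membered ring, holding N9, C1, C3, C6 and O7.

How high should the climb be? The forecaster reasoned that the left-hand molecule would be a fairly nucleophilic partner. It judged that the alkyne would bring no activating group and that the frontier-orbital gap would be moderate. The barrier should then sit a bit above that of a terminal or electron-poor alkyne. The forecaster assumed that the oxygen would reach the cyclobutyl carbon with no extra cost to the barrier.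

How much energy should the step give back? The forecaster expected a strongly exothermic step from the weakness of an alkyne pi bond. It reasoned that the gain would stay under that of an all-carbon ring closure, given the weak nitrogen-oxygen bond kept in the ring.

From here on, energies are given in electronic energy at ωB97M-V/def2-TZVP//B3LYP-D3(BJ)/def2-SVP in the gas phase and a barrier is counted from the separated molecules, unless something else is named.

How high is the climb, then? The calculation finds a barrier of 14.0 kcal/mol at ωB97M-V/def2-TZVP//B3LYP-D3(BJ)/def2-SVP in the gas phase, in electronic energy, above the separated molecules. The blind forecast of 18.0 kcal/mol for the barrier in electronic energy above the separated molecules at ωB97M-V/def2-TZVP//B3LYP-D3(BJ)/def2-SVP in the gas phase came out 4.0 kcal/mol too high.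

What do other levels make of the same structures? On the geometries optimised at B3LYP-D3(BJ)/def2-SVP, the saddle point's and those of the minima on both sides, the barrier in electronic energy above the separated molecules in the gas phase comes to 8.9 kcal/mol at B3LYP-D3(BJ)/def2-SVP, 15.7 kcal/mol at B3LYP/6-31G(d), 10.9 kcal/mol at M06-2X/6-31G(d), 14.7 kcal/mol at ωB97X-D/6-311+G(d,p) and 14.0 kcal/mol at ωB97M-V/def2-TZVP. Each of the other three levels can be set against the level that supplied the geometries. From B3LYP-D3(BJ)/def2-SVP to B3LYP/6-31G(d)//B3LYP-D3(BJ)/def2-SVP the barrier, counted from the separated molecules, rises by 6.8 kcal/mol; both barriers are in electronic energy in the gas phase. Next, from B3LYP-D3(BJ)/def2-SVP to M06-2X/6-31G(d)//B3LYP-D3(BJ)/def2-SVP the barrier, counted from the separated molecules, rises by 2.0 kcal/mol; both barriers are in electronic energy in the gas phase. Last, from B3LYP-D3(BJ)/def2-SVP to ωB97X-D/6-311+G(d,p)//B3LYP-D3(BJ)/def2-SVP the barrier, counted from the separated molecules, rises by 5.8 kcal/mol; both barriers are in electronic energy in the gas phase.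

Where does the step lead? The path ends with a reaction energy of -39.9 kcal/mol at B3LYP-D3(BJ)/def2-SVP in the gas phase, in electronic energy, between the minima at the two ends of the path. It also shows a reaction energy of -43.4 kcal/mol at ωB97M-V/def2-TZVP//B3LYP-D3(BJ)/def2-SVP in the gas phase, in electronic energy, between the minima at the two ends of the path. The separated sides have a reaction energy of -50.1 kcal/mol at ωB97M-V/def2-TZVP//B3LYP-D3(BJ)/def2-SVP in the gas phase, in electronic energy, between the separate, relaxed molecules of the two sides. The blind forecast of -40.0 kcal/mol for the reaction energy in electronic energy between the separate, relaxed molecules of the two sides at ωB97M-V/def2-TZVP//B3LYP-D3(BJ)/def2-SVP in the gas phase came out 10.1 kcal/mol too high.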